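The structures as drawn are `c1cc(O)[c:7]c(c1CCCl)N(C(=O)c1[nH]c2c(c1)cc(OC)c(OC)c2OC)C[CH:2]=[CH2:1]>>c1(OC)c(c(OC)c2[nH]c(cc2c1)C(=O)N1C[CH:2][CH2:1][c:7]2c1c(ccc2O)CCCl)OC`. In the reactant, C7 is the radical carbon of a phenol ring, flanked by the ring carbon bearing the hydroxyl group and the ring carbon bearing the amide nitrogen. That nitrogen also carries the allyl group, with C1 as its terminal methylene and C2 as its inner carbon.

Which bonds change? C1-C7 forms, and C1-C2 drops to a single bond. In the product the radical centre sits on C2. As drawn, the step is an attack of an aryl radical on an allyl group that makes a six-membered ring.

What could one foresee from these structures? The forecaster reasoned that an aryl radical would be very reactive. It expected a weak pi bond to give way to a strong carbon-carbon bond. It inferred an early transition state with a long forming bond. The forecaster thought that the short tether would keep the radical orbital from reaching C1 at the ideal angle. It expected the alkene to have to twist. It also expected frozen allyl rotors to add a cost in free energy.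

How long is the forming bond at the saddle point? The transition state shows C1-C7 measuring 2.35 Å at the saddle point. The forecast of 2.31 Å for C1-C7 lay 0.04 Å too short.

And the alkene bond? The reactant has a C1-C2 separation of 1.32 Å at the path's start, and the transition state has C1-C2 measuring 1.34 Å at the saddle. The product has C1-C2 of length 1.49 Å at the path's product end, with C1-C7 of length 1.51 Å at the product end of the path.

How large is the barrier? For the energies, the scale is gas-phase free energy (1 atm, 298 K, low modes treated after Grimme), from the path's first minimum. OrbMol v2 (a neural network potential) gave both energies and geometries. The computation yields a barrier that comes to 3.3 kcal/mol. The blind forecast of 10.0 kcal/mol for the barrier lay 6.7 kcal/mol too high. The path was followed from a single initial conformer.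

Where does the ring closure come out? It comes with a reaction energy that comes to -40.9 kcal/mol from the first minimum to the last. The potential was trained to match ωB97M-V/def2-TZVPD.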